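Let us begin at the reactant end of the path, where every bond still stands as drawn on the left of this reaction: `OC[c:2]1[n:8][n:5][cH:4][n:7][n:10]1.C1CC1[CH:1]=[CH2:11]>>OC[C@@:2]12[N:8]=[N:5][C@@H:4]([N:7]=[N:10]1)[C@H:1](C1CC1)[CH2:11]2`.

On the left you see two molecules. One is a six-membered ring of four nitrogen atoms and two carbon atoms. Read around it and you meet C2, N8, N5, C4, N7 and N10. C2 carries a hydroxymethyl group, and C4 carries a hydrogen. The other molecule is an alkene: C1 carries a cyclopropyl group and a hydrogen, and C11 is a methylene end. The step drawn here, read from left to right, is a Diels-Alder reaction of an azine with an alkene or allene.

Now compare the two sides of the arrow. You can read all of this off the drawing. Two bonds form, C2-C11 and C4-C1. On the right C2 and C4 are bridgeheads, and three bridges of two atoms each link them: N8 and N5, N10 and N7, C11 and C1. The hydroxymethyl group stays on C2, and the cyclopropyl group stays on C1. C11 keeps its two hydrogens. Inside the old ring, C2-N10, C2-N8, N7-C4 and N5-C4 each drop to a single bond, while N10-N7 and N8-N5 each rise to a double bond. C11-C1 drops to a single bond as well.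

Two conventions hold from here on. Here the level is B3LYP-D3(BJ)/def2-SVP in the gas phase, energies are told in electronic energy and a barrier is measured from the complex of the two partners, save where something else is named. Charges are IAO charges and bond orders are Wiberg bond orders in the IAO basis.

Keep your eye on the two new bonds, C2-C11 and C4-C1, one at each end of the alkene. The point at 26% of the stretch of the path in which the bonds change has an electronic energy at B3LYP-D3(BJ)/def2-SVP in the gas phase of 9.5 kcal/mol above the complex of the two partners, with 2.37 Å for C2-C11 (bond order 0.14), 2.49 Å for C4-C1 (0.11).

Where does the transition state lie? The transition state is reached at 53% of the stretch of the path in which the bonds change. How high is it? The calculation gives a 14.1 kcal/mol barrier at B3LYP-D3(BJ)/def2-SVP in the gas phase, in electronic energy, above the complex of the two partners. Beside it stands a 15.9 kcal/mol barrier at ωB97M-V/def2-TZVP//B3LYP-D3(BJ)/def2-SVP in the gas phase, in electronic energy, above the complex of the two partners. How far have the two forming bonds come at that point? The two forming bonds have made 39% of their change in bond order at the transition state, on average: by that measure (under 40% early, over 60% late) it is early; where it lies on the way, in per cent of the stretch, is another measure.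

Now go on towards the right-hand side and look again at C2, C11, C4 and C1. The point at 97% of the stretch of the path in which the bonds change has an electronic energy at B3LYP-D3(BJ)/def2-SVP in the gas phase of 9.4 kcal/mol below the complex of the two partners, with 1.62 Å for C2-C11 (bond order 0.89), 1.74 Å for C4-C1 (0.83). The path goes on beyond the point at 97% of that stretch: the energy there is still 7.2 kcal/mol above the minimum at the product end of the path. The step has a reaction energy of -16.6 kcal/mol at B3LYP-D3(BJ)/def2-SVP in the gas phase, in electronic energy, between the minima at the two ends of the path. This step's reaction energy is better taken from ωB97M-V/def2-TZVP, which on the same geometries gives -22.7 kcal/mol.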